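Question: for the shift of the cyano group in `Cc1c[o+][c-]n1C#N` that gives `Cc1coc(C#N)n1`, how does the computed barrier differ among the levels applied to one set of optimised geometries?

Answer. Read the labelled reaction, `Cc1c[o+][c-:1][n:6]1[C:4]#N>>Cc1co[c:1]([C:4]#N)[n:6]1`. The reactant is a five-membered ring that holds one oxygen and one nitrogen. C1 lies between these two heteroatoms; it is drawn with a negative formal charge and carries no substituent, while the neighbouring ring oxygen is drawn with a positive formal charge. N6 bears the cyano group through C4, and the ring carbon on the other side of N6 bears a methyl group. In the product the cyano group stands on C1, both formal charges are gone, and N6 has only its two ring neighbours. The bookkeeping is short. The bond C1-C4 forms. The bond N6-C4 breaks. C1 and N6 are direct neighbours, so the cyano carbon passes from one atom to the adjacent one, and at the saddle point the reacting atoms C1, C4 and N6 form a ring of three atoms.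

The saddle point and the minima on both sides were optimised at B3LYP-D3(BJ)/def2-SVP; every other level is a single point on those geometries. What is open? How high is the barrier at the level of the geometries, what does the dispersion term contribute, and what does each of the other levels do to the number?

One convention is needed: unless something else is named, an energy here is an electronic energy at B3LYP-D3(BJ)/def2-SVP in the gas phase, and a barrier is counted from the minimum at the reactant end of the path.

The shifts are told ahead of the barriers. For the dispersion term, at B3LYP-D3(BJ)/def2-SVP, in electronic energy, the D3(BJ) dispersion term moves the barrier, counted from the minimum at the reactant end of the path, by 0.3 kcal/mol, which counts as about the same. For the next level in the series, set against B3LYP-D3(BJ)/def2-SVP, M06-2X/def2-TZVP//B3LYP-D3(BJ)/def2-SVP raises the barrier, counted from the minimum at the reactant end of the path, by 1.3 kcal/mol, both in electronic energy in the gas phase. For the remaining level, set against B3LYP-D3(BJ)/def2-SVP, ωB97M-V/def2-TZVP//B3LYP-D3(BJ)/def2-SVP raises the barrier, counted from the minimum at the reactant end of the path, by 1.6 kcal/mol, both in electronic energy in the gas phase.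

The barriers themselves complete the answer: on the geometries optimised at B3LYP-D3(BJ)/def2-SVP, the saddle point's and those of the minima on both sides, the barrier in electronic energy above the minimum at the reactant end of the path in the gas phase comes to 42.3 kcal/mol at B3LYP-D3(BJ)/def2-SVP, 42.0 kcal/mol at B3LYP/def2-SVP, 43.6 kcal/mol at M06-2X/def2-TZVP and 43.9 kcal/mol at ωB97M-V/def2-TZVP.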